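Both reactants are N-methyl aziridines, `[CH3:6][N:8]1C[C@H:5]1CO` and `[CH3:6][N:8]1C[C@H:5]1C#N`. In each, the ring carbon C5 carries the hydrogen H5, and the methyl carbon C6 on the ring nitrogen N8 carries H6. The reaction written out for the hydroxymethyl member is `OC[C@@H:5]1C[N:8]1[CH3:6]>>OC[C:5]1=[N+:8]([CH2-:6])C1.[H][H]`. C5-H5 breaks, C6-H6 breaks, and H6-H5 forms, so dihydrogen leaves and a charge-separated product stays, with a formal plus on N8 and a formal minus on C6. The one thing that differs is the group on C5, an atom that gives up a bond: a hydroxymethyl group in one case, a cyano group in the other.

From the structures the forecaster reasoned that the negative charge of the product would be spread over the carbon-nitrogen-carbon unit, so that C5 would carry a share of it already on the way up. The forecaster argued that a cyano group directly on C5 should steady such a charge by pulling electrons and by conjugating with the new double bond. The forecaster thought that the hydroxymethyl group, saturated and one carbon removed, would offer only a weak pull. It therefore expected the cyano member to have the clearly lower barrier.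

A word on the energies: unless something else is named, an energy here is an electronic energy at ωB97M-V/def2-TZVP on geometries from B3LYP-D3(BJ)/def2-SVP in the gas phase, and a barrier is counted from the minimum at the reactant end of the path. On which member: the blind forecast that the cyano member would have the lower barrier holds: the barrier in electronic energy above the minimum at the reactant end of the path at ωB97M-V/def2-TZVP//B3LYP-D3(BJ)/def2-SVP in the gas phase for the hydroxymethyl member, 92.3 kcal/mol, is higher than that for the cyano member, 87.8 kcal/mol. As for the size of the difference, the blind forecast of 6.0 kcal/mol for the gap by which the cyano member would lie below the other, both barriers taken in electronic energy above the minimum at the reactant end of the path at ωB97M-V/def2-TZVP//B3LYP-D3(BJ)/def2-SVP in the gas phase, came out 1.5 kcal/mol too large, which counts as a hit. Stated directly, the barrier in electronic energy above the minimum at the reactant end of the path at ωB97M-V/def2-TZVP//B3LYP-D3(BJ)/def2-SVP in the gas phase of the cyano member lies 4.5 kcal/mol below that of the hydroxymethyl member.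

Now to the transition states; the bond orders are of Wiberg's kind, in the IAO basis and the charges are IAO charges, at B3LYP-D3(BJ)/def2-SVP. The group stands on C5. The bond to ask about next is C5-H5, set against its partner on the methyl side: at the transition state of the hydroxymethyl member, C6-H6 and C5-H5 are about equally far along, and at the transition state of the cyano member, C6-H6 and C5-H5 are about equally far along. Against the new bond between the two hydrogens, at the transition state of the hydroxymethyl member, C5-H5 and H6-H5 are about equally far along, and at the transition state of the cyano member, C5-H5 and H6-H5 are about equally far along. On where the saddle point lies along the path, the transition state is late in both members. Side by side, the two members are about the same in the share of its change in bond order that H6-H5 has made, the share of its change in bond order that C6-H6 has made, the share of its change in bond order that C5-H5 has made and the charge on H6, all at the transition state.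

The end of the step comes next: the reaction energy in electronic energy between the minima at the two ends of the path at ωB97M-V/def2-TZVP//B3LYP-D3(BJ)/def2-SVP in the gas phase for the cyano member, 73.0 kcal/mol, is lower than that for the hydroxymethyl member, 79.7 kcal/mol. Then the carbon charges. At the substituted carbon, the charge on C5 at the transition state of the hydroxymethyl member, -0.04 e, is more positive than that at the transition state of the cyano member, -0.07 e. At the methyl carbon, the charge on C6 at the transition state of the hydroxymethyl member, -0.25 e, is more negative than that at the transition state of the cyano member, -0.20 e.

Which charge on C6 goes with which barrier in this pair?

In this pair the lower barrier in electronic energy above the minimum at the reactant end of the path at ωB97M-V/def2-TZVP//B3LYP-D3(BJ)/def2-SVP in the gas phase goes with the less negative charge on C6 at the transition state.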